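`CCOC(=O)C(C)(C)[C:1]#[CH:4].C[S:7][OH:3]`

C4-H3 and C1-S7 have to be made and O3-H3 has to be broken in `CCOC(=O)C(C)(C)[C:1]#[CH:4].C[S:7][OH:3]>>CCOC(=O)C(C)(C)[C:1](=[CH2:4])[S@:7](C)=[O:3]`. The step drawn here, read from left to right, is a syn addition of a sulfenic acid to an alkyne over five centres, giving the vinyl sulfoxide. On the left stands the alkyne `[CH:4]#[C:1]C(C)(C)C(=O)OCC`, an ethyl ester with a terminal triple bond. Its end carbon C4 carries one hydrogen. The inner alkyne carbon C1 is joined to a carbon that bears two methyl groups and the ester carbonyl. The other partner is the sulfenic acid `C[S:7][OH:3]`: S7 carries a methyl group and O3, and O3 carries H3. On the right stands one molecule, the vinyl sulfoxide `[CH2:4]=[C:1]([S@:7](C)=[O:3])C(C)(C)C(=O)OCC`. H3 passes from O3 to C4. C4 ends up as a terminal methylene carbon with two hydrogens. C1 has no hydrogen of its own and is now bonded to S7. C4-C1 is drawn as a triple bond in the alkyne and as a double bond in the product. O3 has lost its hydrogen and is bonded to S7 alone, and the sulfur-oxygen link, drawn single in the acid, is drawn double in the sulfoxide. S7 then bears C1, O3 and the methyl group, and the product is drawn with a defined configuration at that sulfur. Reaction energies are differences between the separate, relaxed molecules of the two sides; one set of geometries, optimised at B3LYP-D3(BJ)/def2-SVP, serves both levels; the comparison is of electronic energies in the gas phase. This step's reaction energy is -29.8 kcal/mol at B3LYP-D3(BJ)/def2-SVP and -32.1 kcal/mol at ωB97M-V/def2-TZVP: the reaction energy shifts by -2.3 kcal/mol. Over 289 counted steps of this class, the shift has a median of -4.4 kcal/mol, eight of ten from -5.1 kcal/mol to -2.8 kcal/mol; among those counted, this step lies over that span. For a further step in this class, the class's rule gives that step's reaction energy at ωB97M-V/def2-TZVP as the one at B3LYP-D3(BJ)/def2-SVP less 4.4 kcal/mol, allowing 1.6 kcal/mol, that span's farthest reach from its median; it is the shift's spread that the margin measures: how near either level comes to the true value is another matter. This step by the rule: -29.8 kcal/mol less 4.4 kcal/mol comes to -34.2 kcal/mol; at ωB97M-V/def2-TZVP the calculation gives -32.1 kcal/mol; the two values lie 2.1 kcal/mol apart, outside the margin.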